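I start with the drawing: `[CH:1](n1c(ccc1C)C)CC1CCCC1.C([CH:4]=[CH2:9])(OC)=O>>O(C)C(=O)[CH:4][CH2:9][C@H:1](n1c(ccc1C)C)CC1CCCC1`. C1 carries one hydrogen, the ring nitrogen and a chain that ends in a cyclopentyl ring. That nitrogen sits in a five-membered ring, with a methyl group on each carbon next to it. C4 carries the ester group. C9 is the bare methylene end of the alkene. The unpaired electron sits on C1 in the reactant and on C4 in the product. One bond forms: C1-C9. C9-C4 turns into a single bond.

In kind, the step is an addition of a carbon radical to an alkene that carries an acceptor group.

What would I expect from the structures alone? The forecaster reasoned that C1 should remain nucleophilic. It argued that this polarity should suit the acrylate and lower the barrier. It expected the two ring methyl groups and the side chain to raise the barrier again. The radical would also have some stabilization to lose. The forecaster assumed that ordering the weakly bound partners should add free energy. It expected a clearly exothermic step, and it reasoned that such a step should have an early transition state. The forecaster concluded that the forming bond should stay long there.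

Now the transition state. The optimised structure has a C1-C9 length of 2.26 Å at the saddle. The guess of 2.30 Å for C1-C9 was 0.04 Å too long.

I turn to the alkene bond and set three values side by side: a C9-C4 distance of 1.32 Å at the path's start, a C9-C4 distance of 1.36 Å in the transition structure and a C9-C4 distance of 1.48 Å in the path's last minimum. For the new bond I add a C1-C9 distance of 1.55 Å at the product end.

Now the energy. Gas-phase free energy (1 atm, 298 K, low modes after Grimme) is meant, counted from the complex of the two partners. Both geometries and energies were obtained with OrbMol v2, which is a neural network potential.

How high is the climb? The computation returns a barrier of 6.4 kcal/mol. And the balance of the step? I get a -18.1 kcal/mol reaction energy from start to end of the path. The blind forecast of 9.0 kcal/mol for the barrier ended up 2.6 kcal/mol too high. The start is one located arrangement of the partners, in one conformer, which need not be the lowest. The potential was fitted to ωB97M-V in def2-TZVPD.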